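Which bonds have to be made and broken in `[H]/N=[CH:2]/[O:1]O.N=[CH2:7]>>[H]/N=[CH:7]\[CH:2]=N\[H].O[OH:1]`, and what does a second kind of calculation say about the barrier of that step?

In this step a carbon-carbon bond forms, a hydrogen-oxygen bond forms, a carbon-hydrogen bond breaks and a carbon-oxygen bond breaks; the steps of its class, steps that start from two molecules, taken from a public data set and computed anew, all share this pattern of bonds between the same elements. For the class it counts which bonds change and which of them share an atom, nothing else in the molecules; no member has more than 10 non-hydrogen atoms.

C2-C7 forms and O1-H7 forms, while C7-H7 breaks and C2-O1 breaks. Now look at what carries those bonds. One molecule is a peroxide built on an imine carbon: C2 bears one hydrogen, is double-bonded to a nitrogen that carries one hydrogen, and is single-bonded to O1. Of the two oxygens, O1 is the one on carbon; it is joined to an outer oxygen, and that outer oxygen ends in a hydrogen. The partner is methanimine, in which C7 is double-bonded to a nitrogen that carries one hydrogen. C7 also bears H7 and one further hydrogen. Across the step, C2 exchanges O1 for C7 as its single-bonded neighbour, C7 exchanges H7 for C2, and O1 exchanges C2 for H7. At the saddle point the reacting atoms C2, C7, H7 and O1 form a ring of four atoms. The new C2-C7 bond links two imine carbons into a diimine, each carbon bearing one hydrogen, and the new O1-H7 bond completes hydrogen peroxide.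

Gas phase, electronic energies, barriers from the separated molecules; the geometries come from B3LYP-D3(BJ)/def2-SVP. Between M06-2X/def2-TZVP and ωB97M-V/def2-TZVP this step's barrier moves by -0.4 kcal/mol: from 82.8 kcal/mol to 82.4 kcal/mol. Among the 72 steps of its class computed alike the median move is -0.8 kcal/mol; between -1.4 kcal/mol and -0.3 kcal/mol lie eight of ten: this step lies inside that span. For a next step computed alike expect the barrier at ωB97M-V/def2-TZVP within 0.6 kcal/mol of its barrier at M06-2X/def2-TZVP plus the class's median: the sum lay that near in eight of ten or more of the steps counted. This step's own barriers, 82.8 kcal/mol at M06-2X/def2-TZVP and 82.4 kcal/mol at ωB97M-V/def2-TZVP, differ by 0.4 kcal/mol; the sum with the median, 82.0 kcal/mol, is 0.4 kcal/mol off, within the allowance. This step is one of the 72 steps counted.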